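Look first at what sits on the reacting atoms, because you can read all of it off the drawing. In `CS(=O)(=O)[N:6]=[N+:5]=[N-:2]`, N6 carries the methanesulfonyl group, N5 stands in the middle of the nitrogen chain, and N2 is its open end. In `C[C:3](C)=[CH:4][N+](=O)[O-]`, C3 carries two methyl groups, while its double-bond partner C4 carries one hydrogen and the nitro group. Now put the two molecules side by side: `CS(=O)(=O)[N:6]=[N+:5]=[N-:2].C[C:3](C)=[CH:4][N+](=O)[O-]>>CS(=O)(=O)[N:6]1[N:5]=[N:2][C:3](C)(C)[C@H:4]1[N+](=O)[O-]`. What has to happen? N6-C4 and N2-C3 are the new bonds, and C4-C3 and N6-N5 each drop to a single bond. The product, `CC1(C)N=NN(S(C)(=O)=O)[C@@H]1[N+](=O)[O-]`, holds a five-membered ring of three nitrogens and two carbons. As drawn, from left to right, this step is a 1,3-dipolar cycloaddition of an azide to an alkene.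

So how high is the climb to the saddle point? And when you say "the barrier", which number do you mean? Start by fixing the convention: the setting, unless another is named: electronic energy, ωB97M-V/def2-TZVP//B3LYP-D3(BJ)/def2-SVP, the gas phase, with a barrier measured from the separated molecules. For this step, that setting gives a 23.1 kcal/mol barrier at ωB97M-V/def2-TZVP//B3LYP-D3(BJ)/def2-SVP in the gas phase, in electronic energy, above the separated molecules.

What happens when you leave the bare electronic energy behind? With zero-point energy, you have a 24.4 kcal/mol barrier at ωB97M-V/def2-TZVP//B3LYP-D3(BJ)/def2-SVP in the gas phase, in electronic energy with zero-point energy, above the separated molecules. Enthalpy brings a 23.8 kcal/mol barrier at ωB97M-V/def2-TZVP//B3LYP-D3(BJ)/def2-SVP in the gas phase, in enthalpy, above the separated molecules. Free energy brings a 38.6 kcal/mol barrier at ωB97M-V/def2-TZVP//B3LYP-D3(BJ)/def2-SVP in the gas phase, in free energy (harmonic, 1 atm), above the separated molecules. Now change the treatment of the low modes, and you read a 38.8 kcal/mol barrier at ωB97M-V/def2-TZVP//B3LYP-D3(BJ)/def2-SVP in the gas phase, in free energy (low modes after Grimme, 1 atm), above the separated molecules.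

What about the standard state? The standard state of a free energy is the reference pressure or concentration at which every species is counted, and for dissolved species it is a fixed molar concentration. On that footing, the calculation has a 36.7 kcal/mol barrier at ωB97M-V/def2-TZVP//B3LYP-D3(BJ)/def2-SVP in the gas phase, in free energy (harmonic, 1 M), above the separated molecules. With the low modes treated as before, the step shows a 36.9 kcal/mol barrier at ωB97M-V/def2-TZVP//B3LYP-D3(BJ)/def2-SVP in the gas phase, in free energy (low modes after Grimme, 1 M), above the separated molecules.

Next, keep the geometries and change the level of theory. What do you see? One set of structures, the saddle point and the minima on both sides as optimised at B3LYP-D3(BJ)/def2-SVP, gives a barrier in electronic energy above the separated molecules in the gas phase of 14.6 kcal/mol at B3LYP-D3(BJ)/def2-SVP, 19.9 kcal/mol at M06-2X/6-311+G(d,p), 20.7 kcal/mol at PBE0-D3(BJ)/def2-TZVP, 26.4 kcal/mol at ωB97X-D/def2-TZVP and 23.1 kcal/mol at ωB97M-V/def2-TZVP. Now set each level against the geometry's own. For the first pair, going from B3LYP-D3(BJ)/def2-SVP to M06-2X/6-311+G(d,p)//B3LYP-D3(BJ)/def2-SVP, in electronic energy in the gas phase, raises the barrier, counted from the separated molecules, by 5.3 kcal/mol. For the second, going from B3LYP-D3(BJ)/def2-SVP to PBE0-D3(BJ)/def2-TZVP//B3LYP-D3(BJ)/def2-SVP, in electronic energy in the gas phase, raises the barrier, counted from the separated molecules, by 6.1 kcal/mol. For the third, going from B3LYP-D3(BJ)/def2-SVP to ωB97X-D/def2-TZVP//B3LYP-D3(BJ)/def2-SVP, in electronic energy in the gas phase, raises the barrier, counted from the separated molecules, by 11.8 kcal/mol.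

And the solvent? First, going from the gas phase to a conductor-like polarizable continuum model of acetonitrile at B3LYP-D3(BJ)/def2-SVP, in electronic energy, raises the barrier, counted from the separated molecules, by 4.8 kcal/mol. Next, going from the gas phase to the SMD (solvation model based on density) continuum model of acetonitrile at B3LYP-D3(BJ)/def2-SVP, in electronic energy, raises the barrier, counted from the separated molecules, by 3.4 kcal/mol. Then, going from the gas phase to a conductor-like polarizable continuum model of toluene at B3LYP-D3(BJ)/def2-SVP, in electronic energy, raises the barrier, counted from the separated molecules, by 2.6 kcal/mol. Finally, going from the gas phase to the SMD (solvation model based on density) continuum model of toluene at B3LYP-D3(BJ)/def2-SVP, in electronic energy, raises the barrier, counted from the separated molecules, by 1.7 kcal/mol.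

Where does the step lead, then? The path shows a reaction energy of -17.0 kcal/mol at B3LYP-D3(BJ)/def2-SVP in the gas phase, in electronic energy, between the minima at the two ends of the path. It also shows a reaction energy of -25.4 kcal/mol at ωB97M-V/def2-TZVP//B3LYP-D3(BJ)/def2-SVP in the gas phase, in electronic energy, between the minima at the two ends of the path.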